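Notes on one step, for later use: `C[C:8]([O:9][c:5]1c(cc(CC)[c:1](OCc2ccc(C#N)cc2)[cH:4]1)C(C)=O)([CH:6]=[CH2:7])C>>C(C)(=O)C1[C:5]([C@@H:4]([CH2:7][CH:6]=[C:8](C)C)[C:1](=C(C=1)CC)OCc1ccc(C#N)cc1)=[O:9]`

C7-C4 has to form and C8-O9 has to break. Reading the reactant: O9 links ring carbon C5 to C8. C8 carries two methyl groups and C6, and C6 is double-bonded to the terminal methylene carbon C7. C4 is a ring carbon bearing a hydrogen, and it stands between C5 and C1. C1 carries the oxygen of the cyanobenzyl group. The ring neighbour of C1 on its other side bears the ethyl group, and the ring neighbour of C5 on its other side bears the acetyl group.

Reading the product: C4 is bonded to its hydrogen, C5, C1 and C7. The chain on C4 runs through C7 and C6 to C8, which carries both methyl groups. O9 is a carbonyl oxygen on C5. As drawn, O9-C5 becomes a double bond and C6-C8 becomes a double bond. C7-C6 becomes a single bond, and C5-C4 and C4-C1 each drop to a single bond.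

What happens here is a Claisen shift of an allyl aryl ether.

What is open: how long are C7-C4 and C8-O9 in the transition structure, how far have the other bonds changed there, how high does the barrier lie, and where does the product sit?

For reference, the reactant has C8-O9 of length 1.46 Å at the path's start, and the product has C7-C4 at 1.57 Å at the path's product end. The optimised saddle structure has a C7-C4 separation of 2.20 Å and C8-O9 at 2.20 Å in the transition state.

One definition: the bond orders are of Wiberg's kind, from GFN2-xTB. The two drawn bonds show a bond order of 0.33 for C7-C4 in the transition structure and a bond order of 0.22 for C8-O9. On the ring side, the computation shows a bond order of 1.47 for O9-C5, a bond order of 1.17 for C5-C4 and a bond order of 1.25 for C4-C1. The allyl carbons show a bond order of 1.48 for C7-C6 and a bond order of 1.42 for C6-C8.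

Now the energies: numbers mean gas-phase electronic energy, measured from the minimum at the start of the path, except where stated. Both geometries and energies come from OrbMol v2, a neural network potential. How high is the saddle point? This step has a barrier that comes to 33.7 kcal/mol. And the product side? For the product, the computation finds a reaction energy that comes to 8.1 kcal/mol from the first minimum to the last. The barrier comes from one initial conformer. The potential was built to copy ωB97M-V with def2-TZVPD. A shift fitted to DFT on similar steps lowered the energy of the saddle point by three tenths of a kcal/mol.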